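What sits on the reacting atoms? The drawing has to answer that before anything else: `O=[N+]([O-])c1ccc([N:5]=[N+:8]=[N-:2])cc1.O=C1OC(=O)[CH:7]=[CH:6]1>>O=C1OC(=O)[C@@H:7]2[N:2]=[N:8][N:5](c3ccc([N+](=O)[O-])cc3)[C@H:6]12`. N5 carries a benzene ring that bears a nitro group, N8 is the middle nitrogen of the azide, and N2 is its free end. The alkene lies in a five-membered ring that holds one ring oxygen and two carbonyl groups. C6 and C7 each carry one hydrogen, and each is bonded to a carbonyl carbon. What must change? N5-C6 and N2-C7 form, and C6-C7 and N5-N8 each drop to a single bond. As drawn, from left to right, this step is a 1,3-dipolar cycloaddition of an azide to an alkene.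

What should the structures lead one to suppose? The forecaster reasoned that the two carbonyl groups would make the alkene a good acceptor for the filled orbital of the azide. It reasoned that the nitro group would weaken that same pairing. The forecaster expected a barrier set by the balance of those two pulls. The forecaster reasoned that trading two pi bonds for two new sigma bonds would release energy. It expected the fused product and the lost delocalization of the azide to give some of that back.

How high is the saddle point? A number needs its terms first: unless something else is named, an energy here is an electronic energy at ωB97M-V/def2-TZVP on geometries from B3LYP-D3(BJ)/def2-SVP in the gas phase and a barrier is counted from the separated molecules. On those terms the calculation arrives at a barrier of 17.5 kcal/mol above the separated molecules, in electronic energy at ωB97M-V/def2-TZVP//B3LYP-D3(BJ)/def2-SVP in the gas phase. The blind forecast of 19.0 kcal/mol for the barrier in electronic energy above the separated molecules at ωB97M-V/def2-TZVP//B3LYP-D3(BJ)/def2-SVP in the gas phase was 1.5 kcal/mol too high, which counts as a hit.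

Is that bare figure the one to quote? Adding the vibrational ground state gives a barrier of 18.2 kcal/mol above the separated molecules, in electronic energy with zero-point energy at ωB97M-V/def2-TZVP//B3LYP-D3(BJ)/def2-SVP in the gas phase. The next kind of energy brings a barrier of 17.9 kcal/mol above the separated molecules, in enthalpy at ωB97M-V/def2-TZVP//B3LYP-D3(BJ)/def2-SVP in the gas phase. What happens once free energy enters? The saddle point then stands at a barrier of 30.7 kcal/mol above the separated molecules, in free energy (harmonic, 1 atm) at ωB97M-V/def2-TZVP//B3LYP-D3(BJ)/def2-SVP in the gas phase. The standard state is the reference concentration at which a dissolved molecule's free energy is counted, in place of a reference pressure for a gas. The molar reference brings a barrier of 28.8 kcal/mol above the separated molecules, in free energy (harmonic, 1 M) at ωB97M-V/def2-TZVP//B3LYP-D3(BJ)/def2-SVP in the gas phase. With Grimme's low modes on that reference comes a barrier of 29.9 kcal/mol above the separated molecules, in free energy (low modes after Grimme, 1 M) at ωB97M-V/def2-TZVP//B3LYP-D3(BJ)/def2-SVP in the gas phase.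

Does the figure depend on the method? The barrier in electronic energy above the separated molecules in the gas phase, always with the saddle point and the minima on both sides as optimised at B3LYP-D3(BJ)/def2-SVP, comes to 11.0 kcal/mol at B3LYP-D3(BJ)/def2-SVP, 20.2 kcal/mol at M06-2X/def2-TZVP, 16.7 kcal/mol at ωB97X-D/6-311+G(d,p), 19.8 kcal/mol at ωB97X-D/def2-TZVP and 17.5 kcal/mol at ωB97M-V/def2-TZVP.

Does a continuum medium change the count? At B3LYP-D3(BJ)/def2-SVP, in electronic energy, a conductor-like polarizable continuum model of acetonitrile in place of the gas phase moves the barrier, counted from the separated molecules, by 0.9 kcal/mol: the two values count as about the same.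

Where does the step lead? The path closes with a reaction energy that comes to -18.9 kcal/mol between the minima at the two ends of the path, in electronic energy at ωB97M-V/def2-TZVP//B3LYP-D3(BJ)/def2-SVP in the gas phase. It also has a reaction energy that comes to -23.9 kcal/mol between the separate, relaxed molecules of the two sides, in electronic energy at ωB97M-V/def2-TZVP//B3LYP-D3(BJ)/def2-SVP in the gas phase. The blind forecast of -25.0 kcal/mol for the reaction energy in electronic energy between the separate, relaxed molecules of the two sides at ωB97M-V/def2-TZVP//B3LYP-D3(BJ)/def2-SVP in the gas phase was 1.1 kcal/mol too low, which counts as a hit.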